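`C[SiH:6](C)[O:7]/[CH:4]=[CH:9]\[CH:1]=[N:5]\C(F)F>>C[SiH:6](C)[N:5](C(F)F)/[CH:1]=[CH:9]\[CH:4]=[O:7]`

`C[SiH:6](C)[O:7]/[CH:4]=[CH:9]\[CH:1]=[N:5]\C1CC1>>C[SiH:6](C)[N:5](C1CC1)/[CH:1]=[CH:9]\[CH:4]=[O:7]`

Each of the two reactions drawn here, read from left to right, is a 1,5-shift of a silyl group from oxygen to nitrogen.

The single change between the two structures is the group on N5: a difluoromethyl group in the difluoromethyl member, a cyclopropyl group in the cyclopropyl member. The difluoromethyl group is one carbon bearing two fluorine atoms and a hydrogen atom. The cyclopropyl group is a three-membered carbon ring, joined to the nitrogen through one ring carbon. The rest is common to both reactants: a chain of O7, C4, C9, C1 and N5, with a double bond between C4 and C9 and another between C1 and N5. A dimethylsilyl group, whose Si6 also bears a hydrogen atom, sits on O7. In both reactions the N5-Si6 bond forms and the O7-Si6 bond breaks. In the same step C4-O7 rises to a double bond, C9-C4 drops to a single bond, C1-C9 rises to a double bond and N5-C1 drops to a single bond. The varied group sits directly on N5, an atom that gains a bond. Each product is an aldehyde at C4 whose other end is an enamine: N5 carries the silyl group, the varied group and C1.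

Two barriers that lie 1.0 kcal/mol or less apart count as too close to call; electronic energy and the level B3LYP-D3(BJ)/def2-SVP apply to every barrier here; the energies in both media rest on the geometries optimised in the gas phase; the two barriers have the same kind of zero: the reactant at its lowest located minimum. In the gas phase one finds a barrier of 6.1 kcal/mol for the difluoromethyl member and of 6.0 kcal/mol for the cyclopropyl member: 0.1 kcal/mol apart, and so too close to call. In a conductor-like polarizable continuum model of acetonitrile the calculation gives 5.7 kcal/mol for the difluoromethyl member and 7.3 kcal/mol for the cyclopropyl member, a gap of 1.6 kcal/mol with the difluoromethyl member as the lower. The difluoromethyl member's barrier moves by -0.4 kcal/mol from the gas phase to the conductor-like model of acetonitrile, the cyclopropyl member's by +1.3 kcal/mol; with its sign, as the cyclopropyl member's barrier less the difluoromethyl member's, the gap reads -0.1 kcal/mol and then +1.6 kcal/mol: a move of 1.7 kcal/mol. Among 64 counted pairs that 57 reactions of the class form, a gap moves by 1.6 kcal/mol in the median where a barrier moves by 1.1 kcal/mol (sizes alone), and by 2.4 kcal/mol or less in eight pairs of ten; the order that is called in the gas phase, in 38 pairs, stands in the conductor-like model of acetonitrile in 30, is turned round in none and is too close to call in 8; this pair is among those counted. When a further pair of the class is taken up, take the gap in the gas phase as the estimate of the gap in the conductor-like model of acetonitrile, usually to within 2.4 kcal/mol; a single barrier moves no further here than a gap: 1.1 kcal/mol in the median against 1.6 kcal/mol; how true the continuum model is lies outside these numbers. The gap of this pair moves by 1.7 kcal/mol, which lies within the 2.4 kcal/mol that covers eight cases of ten; the order of the two is too close to call in the gas phase and called in the conductor-like model of acetonitrile, with the difluoromethyl member the lower.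

How often such an estimate holds was counted on some computed cases of the class; for further cases it may hold less often.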